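The question is which bonds change in the step `C[S@:4](=[O:2])[S:5][CH2:9]Cc1ccccc1>>C[S:4][OH:2].c1ccc(C[CH:9]=[S:5])cc1` and what barrier that step has. As drawn, from left to right, this step is a syn elimination of a thiosulfinate over five centres, giving a thiocarbonyl compound and a sulfenic acid. H9-O2 forms, H9-C9 breaks and S5-S4 breaks. H9 passes from C9 to O2. In the reactant, a thiosulfinate, S5 links S4 to C9. S4 carries a methyl group, O2 and S5, and it is drawn as a stereocentre with a defined configuration. C9 carries S5, H9, one other hydrogen and a benzyl group. C9-S5 rises to a double bond, and S4-O2 drops to a single bond. One molecule gives two. In the thiocarbonyl compound, S5 is the thiocarbonyl sulfur, double-bonded to C9, which now bears one hydrogen beside the benzyl group. In the sulfenic acid, S4 is two-coordinate and bears a hydroxyl group made up of O2 and the former H9. At the saddle point the reacting atoms form a ring of five atoms: H9, O2, S4, S5 and C9. One level serves throughout, B3LYP-D3(BJ)/def2-SVP, and the energies are electronic; each barrier stands above the reactant at its lowest located minimum; the structures are the gas-phase ones throughout, and a solvent model is laid on them in single-point calculations. This step has a barrier of 17.9 kcal/mol in the gas phase and one of 19.3 kcal/mol in a conductor-like polarizable continuum model of acetonitrile, and the shift is +1.4 kcal/mol. Taking the 89 counted steps of the class together, a median shift of +0.9 kcal/mol is found, and a span of +0.1 kcal/mol to +1.5 kcal/mol for eight of ten; this step is one of the counted; it lies within that span. Where a further step of this class comes in, the class's rule gives that step's barrier in the conductor-like model of acetonitrile as the one in the gas phase plus 0.9 kcal/mol; the margin on that is 0.8 kcal/mol, the span's greatest distance from the median; the margin is on the shift alone, not on how true the continuum model is; at 0.8 kcal/mol the margin is over half of the median's 0.9 kcal/mol: the rule says which way the barrier shifts rather than how far. With this step's own numbers the rule reads 17.9 kcal/mol plus 0.9 kcal/mol, or 18.8 kcal/mol, while the conductor-like model of acetonitrile gives 19.3 kcal/mol, and that leaves 0.5 kcal/mol, inside the margin; the barrier in the gas phase, left as it is, lies 1.4 kcal/mol from the value computed in the conductor-like model of acetonitrile. A basis as small as def2-SVP describes oxidised sulfur poorly. This step's gas-phase barrier is better taken from ωB97M-V/def2-TZVP, which on the same geometries gives 29.6 kcal/mol.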